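Which number is "the barrier" of this ring closure, when one saddle point can be quoted in several ways?

Start with the bonds: in `C/[N:7]=[CH:9]/[CH-:6][N+:2]#[C:1]c1ccc(C#N)cc1>>C[n:7]1[cH:9][cH:6][n:2][c:1]1-c1ccc(C#N)cc1`, C1-N7 forms and no bond breaks. As drawn, from left to right, this step is a ring closure of a C-imidoyl nitrile ylide to an imidazole. The reactant is an open chain with a formal positive charge on N2 and a formal negative charge on C6, while N7 carries the methyl group and C1 the cyanophenyl ring. The product carries no formal charges and holds both groups on a five-membered ring.

What, then, is open? How high does the saddle point stand above the reactant? How far does that height move with the kind of energy, with the level of theory and with the medium?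

We need one convention first: here the level is ωB97M-V/def2-TZVP//B3LYP-D3(BJ)/def2-SVP in the gas phase, energies are told in electronic energy and a barrier is measured from the reactant at its lowest located minimum, save where something else is named. The calculation gives a barrier of 0.7 kcal/mol above the reactant at its lowest located minimum, in electronic energy at ωB97M-V/def2-TZVP//B3LYP-D3(BJ)/def2-SVP in the gas phase.

Now walk through the kinds of energy, beginning from that bare value. With the zero-point term included, the saddle point stands at a barrier of 0.6 kcal/mol above the reactant at its lowest located minimum, in electronic energy with zero-point energy at ωB97M-V/def2-TZVP//B3LYP-D3(BJ)/def2-SVP in the gas phase. Told as a shift, going from electronic energy to electronic energy with zero-point energy at B3LYP-D3(BJ)/def2-SVP in the gas phase moves the barrier, counted from the reactant at its lowest located minimum, by 0.1 kcal/mol: the two values count as about the same.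

The enthalpy of activation is the enthalpy of the saddle point minus that of the reactant, with vibrational and thermal terms included alongside the electronic energy. In that kind of energy, the saddle point stands at a barrier of 0.0 kcal/mol above the reactant at its lowest located minimum, in enthalpy at ωB97M-V/def2-TZVP//B3LYP-D3(BJ)/def2-SVP in the gas phase. Told as a shift, going from electronic energy to enthalpy at B3LYP-D3(BJ)/def2-SVP in the gas phase moves the barrier, counted from the reactant at its lowest located minimum, by 0.7 kcal/mol: the two values count as about the same.

Free energy comes next, and the harmonic treatment shows a barrier of 1.9 kcal/mol above the reactant at its lowest located minimum, in free energy (harmonic, 1 atm) at ωB97M-V/def2-TZVP//B3LYP-D3(BJ)/def2-SVP in the gas phase. For the same passage as a shift, going from electronic energy to free energy (harmonic, 1 atm) at B3LYP-D3(BJ)/def2-SVP in the gas phase raises the barrier, counted from the reactant at its lowest located minimum, by 1.2 kcal/mol. The treatment of the low modes is the following choice, and the calculation shows a barrier of 1.4 kcal/mol above the reactant at its lowest located minimum, in free energy (low modes after Grimme, 1 atm) at ωB97M-V/def2-TZVP//B3LYP-D3(BJ)/def2-SVP in the gas phase. The standard state is the remaining choice, with a barrier of 1.9 kcal/mol above the reactant at its lowest located minimum, in free energy (harmonic, 1 M) at ωB97M-V/def2-TZVP//B3LYP-D3(BJ)/def2-SVP in the gas phase and a barrier of 1.4 kcal/mol above the reactant at its lowest located minimum, in free energy (low modes after Grimme, 1 M) at ωB97M-V/def2-TZVP//B3LYP-D3(BJ)/def2-SVP in the gas phase.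

Now hold the structures and change the method. Level after level on the same structures (the saddle point and the minima on both sides, from B3LYP-D3(BJ)/def2-SVP), the barrier in electronic energy above the reactant at its lowest located minimum in the gas phase reads 1.2 kcal/mol at B3LYP-D3(BJ)/def2-SVP, 1.6 kcal/mol at M06-2X/6-311+G(d,p), 0.9 kcal/mol at ωB97X-D/6-311+G(d,p), 1.3 kcal/mol at ωB97X-D/def2-TZVP and 0.7 kcal/mol at ωB97M-V/def2-TZVP. Set against the geometry's own level, from B3LYP-D3(BJ)/def2-SVP to M06-2X/6-311+G(d,p)//B3LYP-D3(BJ)/def2-SVP the barrier, counted from the reactant at its lowest located minimum, moves by 0.4 kcal/mol: the two values count as about the same; both barriers are in electronic energy in the gas phase. In the same comparison, from B3LYP-D3(BJ)/def2-SVP to ωB97X-D/6-311+G(d,p)//B3LYP-D3(BJ)/def2-SVP the barrier, counted from the reactant at its lowest located minimum, moves by 0.3 kcal/mol: the two values count as about the same; both barriers are in electronic energy in the gas phase. The last pairing is this: from B3LYP-D3(BJ)/def2-SVP to ωB97X-D/def2-TZVP//B3LYP-D3(BJ)/def2-SVP the barrier, counted from the reactant at its lowest located minimum, moves by 0.1 kcal/mol: the two values count as about the same; both barriers are in electronic energy in the gas phase.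

The medium comes last. For the first continuum treatment, the barrier, counted from the reactant at its lowest located minimum, moves by 0.6 kcal/mol on the way from the gas phase into a conductor-like polarizable continuum model of toluene, at B3LYP-D3(BJ)/def2-SVP, in electronic energy: the two values count as about the same. With the second, the barrier, counted from the reactant at its lowest located minimum, moves by 0.6 kcal/mol on the way from the gas phase into the SMD (solvation model based on density) continuum model of toluene, at B3LYP-D3(BJ)/def2-SVP, in electronic energy: the two values count as about the same. Then, for the polar case on the list, the barrier, counted from the reactant at its lowest located minimum, rises by 1.2 kcal/mol on the way from the gas phase into the SMD (solvation model based on density) continuum model of acetonitrile, at B3LYP-D3(BJ)/def2-SVP, in electronic energy.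

And where does the step lead? The closure shows a -58.7 kcal/mol reaction energy between the minima at the two ends of the path, in electronic energy at B3LYP-D3(BJ)/def2-SVP in the gas phase. It also shows a -67.9 kcal/mol reaction energy between the minima at the two ends of the path, in electronic energy at ωB97M-V/def2-TZVP//B3LYP-D3(BJ)/def2-SVP in the gas phase.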